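`O=[N+]([O-])/[CH:4]=[CH:1]/[CH:3]=[CH2:5].NC(=O)[CH:6]=[CH2:2]>>NC(=O)[C@@H:6]1[C@@H:4]([N+](=O)[O-])[CH:1]=[CH:3][CH2:5][CH2:2]1`

`O=[N+]([O-])/[CH:4]=[CH:1]/[CH:3]=[CH2:5].O=C[CH:6]=[CH2:2]>>O=C[C@H:6]1[C@H:4]([N+](=O)[O-])[CH:1]=[CH:3][CH2:5][CH2:2]1`

Read from left to right, both reactions drawn here are of one class: each is a Diels-Alder reaction.

Apart from the opposite handedness of the products, which is arbitrary as each reaction gives both enantiomers, only one thing differs between the two drawings: the carbamoyl member carries a carbamoyl group on C6, and the formyl member carries a formyl group there. The diene in both is an open chain of four carbons running C4, C1, C3, C5, with double bonds between C4 and C1 and between C3 and C5, a nitro group on C4, and C5 as the bare methylene end. The dienophile is acrylamide in the carbamoyl member and acrolein in the formyl member: an alkene of C6 and C2, with C2 as its methylene end. Both reactions form the same two bonds, C5-C2 and C4-C6. No bond breaks. C1-C4, C5-C3 and C2-C6 each drop to a single bond, and C3-C1 rises to a double bond. The changed group sits directly on C6, an atom that gains a bond. Each product is a cyclohexene, a ring of six carbons running C6, C4, C1, C3, C5, C2, with its double bond between C1 and C3. The nitro group on C4 and the carbamoyl or formyl group on C6 stand on neighbouring ring carbons.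

Gaps of 1.0 kcal/mol or less are left uncalled; all barriers here are electronic energies from one level, B3LYP-D3(BJ)/def2-SVP; both members' barriers are counted from the separated molecules; one set of geometries, from the gas phase, serves both media. Each member's transition state is the exo one; the endo paths are not compared here.

For the carbamoyl member the barrier in the gas phase is 6.7 kcal/mol, for the formyl member it is 9.9 kcal/mol, a gap of 3.2 kcal/mol with the carbamoyl member as the lower.

In a conductor-like polarizable continuum model of toluene the barrier is 8.8 kcal/mol for the carbamoyl member and 10.6 kcal/mol for the formyl member; the gap is 1.8 kcal/mol, and the lower barrier is the carbamoyl member's.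

Between the gas phase and the conductor-like model of toluene the two barriers move by +2.1 kcal/mol (the carbamoyl member) and +0.7 kcal/mol (the formyl member); the gap between the two, counted as the formyl member's barrier less the carbamoyl member's, changes from +3.2 kcal/mol to +1.8 kcal/mol, by 1.4 kcal/mol.

With 3,493 pairs of 3,736 reactions of this class counted, the median size of a barrier's move is 0.4 kcal/mol, that of a gap's move 0.2 kcal/mol; 0.5 kcal/mol or less holds for eight of ten gaps; among the 2,041 pairs with a called gap in the gas phase the order is the same in the conductor-like model of toluene for 1,891, the other way round for none and too close to call for 150; the count holds this pair too.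

As for a further pair of this class, the gap in the conductor-like model of toluene is usually found within 0.5 kcal/mol of the gap in the gas phase; against a gap's 0.2 kcal/mol, a barrier's own median move is 0.4 kcal/mol: twice as much or more; how true the continuum model is lies outside these numbers.

With 1.4 kcal/mol, the move of this pair's gap lies beyond the 0.5 kcal/mol that eight of ten keep; the carbamoyl member has the lower barrier in the gas phase and in the conductor-like model of toluene alike: the order holds.

How often such an estimate holds was counted on some computed cases of the class; for further cases it may hold less often.

On the same geometries the more reliable ωB97M-V/def2-TZVP gives gas-phase barriers of 15.2 kcal/mol for the carbamoyl member and 17.4 kcal/mol for the formyl member. In toluene, by the same solvent shifts as above, they become 17.3 kcal/mol for the carbamoyl member and 18.1 kcal/mol for the formyl member, so there the two barriers are too close to rank.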